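What sits on the reacting atoms as drawn? In carbamic acid, `N[C:4](O)=[O:9]`, C4 carries an amino group, a hydroxyl group and a double bond to O9. In the partner, `[H]/N=[C:7](\C)[CH:6]=C`, C7 carries a methyl group and an imine nitrogen with its hydrogen, and its remaining neighbour is C6, the inner carbon of a vinyl group whose double bond runs to a methylene end. The reaction as drawn is `N[C:4](O)=[O:9].[H]/N=[C:7](\C)[CH:6]=C>>[H]/N=[C:7](/C)[O:9][C:4](N)(O)[CH:6]=C`.

The steps of one class all share one pattern of changing bonds between the same elements; in this step a carbon-carbon bond forms, a carbon-oxygen bond forms, a carbon-carbon bond breaks and a carbon-oxygen double bond becomes a single bond; the members are steps that start from two molecules, taken from a public data set and computed anew. In the steps of one class the same bonds change and the same ones share an atom; the members have at most 10 non-hydrogen atoms.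

Which bonds change, and between which atoms? On the imine side, C7-C6 breaks, and C6 gains a partner in the acid: C6-C4 forms. On the acid side, C4-O9 drops to a single bond, and O9, the carbonyl oxygen, gains a partner in the imine: C7-O9 forms.

Which atoms make up the ring at the saddle point? The four reacting atoms C4, O9, C7 and C6 form it, a ring of four atoms.

What does each reacting atom bear in the product? The product is one open chain in which O9 links C4 to C7. C4 now has four single bonds: to the amino group, the hydroxyl group, O9 and the vinyl group. C7 now bears O9 in the place of the vinyl group.

In this class two molecules meet at the saddle point; its barriers here are measured from the separated molecules, at B3LYP-D3(BJ)/def2-SVP, on that level's own geometries and harmonic frequencies, each gas ideal at 1 atm, 298.15 K. A free energy of activation holds more than the electronic barrier: the changes in zero-point energy and thermal enthalpy, and the entropy change times minus the temperature. In free energy the barrier of this step reads 99.1 kcal/mol, in electronic energy 86.0 kcal/mol: they differ by the correction, +13.1 kcal/mol. By itself the entropy term is +14.6 kcal/mol: two molecules that moved freely are one unit at the saddle point, and that motion is now vibration.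

The class is counted over 72 steps: their median correction is +13.2 kcal/mol, and four in five of them fall between +11.1 kcal/mol and +15.2 kcal/mol; the step told here lies inside that range. A margin of 2.1 kcal/mol around the electronic barrier plus 13.2 kcal/mol took in at least four in five of these steps: keep it for a further step. Here: 86.0 kcal/mol plus 13.2 kcal/mol makes 99.2 kcal/mol, against 99.1 kcal/mol computed: 0.1 kcal/mol apart, inside the margin.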